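The forecaster thought of the triple bond at first sight of this step: `CC[N+:3](=[CH2:4])[O-:2].C[C:6]#[C:5]C1OCCO1>>CC[N:3]1[CH2:4][C:6](C)=[C:5](C2OCCO2)[O:2]1`.

The step drawn here, read from left to right, is a 1,3-dipolar cycloaddition of a nitrone to an alkyne.

Partner A is `[CH2:4]=[N+:3]([O-:2])CC`, which bears O2, N3 and C4, and partner B is `C[C:6]#[C:5]C1OCCO1`, which bears C5 and C6.

Read off the drawing, C4 is the unsubstituted methylene end of partner A, and N3 carries the ethyl group. On partner B, C5 bears the dioxolane ring and C6 bears the methyl group. Two bonds form, C4-C6 and O2-C5. C4-N3 drops to a single bond. The product is a five-membered ring. C6-C5 becomes the double bond of that ring.

How hard should this step be? The forecaster reasoned that a nitrone should take to an alkyne less readily than to an alkene. It reasoned that this alkyne would get no help from conjugation. The forecaster concluded that both points should push the barrier up.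

What should the new bonds look like at the transition state? The forecaster expected both of them to be long because the step should release energy in one concerted move. It expected C4-C6 to be the shorter of the two because the carbon of the nitrone should have the larger orbital coefficient.

And the look of the transition state as a whole? The forecaster concluded that its barrier and a symmetric concerted mechanism should make the transition state central.

What kind of path does the calculation give? In the calculation, the path runs in one stage, with a saddle point that has a single imaginary frequency of 393i cm-1. How does that motion divide between the two forming bonds? C4-C6 makes up 69% of the stretching of the two forming bonds in the imaginary mode, and O2-C5 makes up 31% of the stretching of the two forming bonds in the imaginary mode.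

How long are the new bonds at that saddle point? The optimised structure has C4-C6 measuring 2.18 Å at the transition state. The forecast of 2.20 Å for C4-C6 turned out 0.02 Å too long, which counts as a hit. At the oxygen end of partner A stands O2-C5 measuring 2.11 Å. The forecast of 2.32 Å for O2-C5 turned out 0.21 Å too long. The forecast that C4-C6 would be the shorter of the two does not hold. For scale, the closed ring has C4-C6 measuring 1.51 Å at the product end of the path and O2-C5 measuring 1.37 Å.

How high is the climb to that saddle point? For the energies that come next, note that unless something else is named, an energy here is an electronic energy at ωB97M-V/def2-TZVP on geometries from B3LYP-D3(BJ)/def2-SVP in the gas phase and a barrier is counted from the complex of the two partners. The calculation arrives at an 18.4 kcal/mol barrier at ωB97M-V/def2-TZVP//B3LYP-D3(BJ)/def2-SVP in the gas phase, in electronic energy, above the complex of the two partners. The blind forecast of 23.0 kcal/mol for the barrier in electronic energy above the complex of the two partners at ωB97M-V/def2-TZVP//B3LYP-D3(BJ)/def2-SVP in the gas phase turned out 4.6 kcal/mol too high. And how does the step end? The path closes with a -44.6 kcal/mol reaction energy at ωB97M-V/def2-TZVP//B3LYP-D3(BJ)/def2-SVP in the gas phase, in electronic energy, between the minima at the two ends of the path.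

How far has each bond travelled at the saddle point? To fix the terms, by bond order is meant the Wiberg bond order in the IAO basis, by charge the IAO charge, at B3LYP-D3(BJ)/def2-SVP. The bond order of C4-C6 at the transition state, 0.35, and that of O2-C5, 0.31, are about the same. Inside the partners the computed values are C4-N3 with a bond order of 1.39 at the transition state, C6-C5 with a bond order of 2.41 and N3-O2 with a bond order of 1.23. Between the partners, partner A has given up 0.03 e of charge at the transition state, and partner B has taken up 0.03 e of charge at the transition state. On the forming bonds, C4-C6 has covered 35% of the way to its product bond order at the transition state, and O2-C5 has covered 29% of the way to its product bond order. The two forming bonds have made 32% of their change in bond order on average.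

The blind forecast that the transition state would be central does not hold: this is an early transition state.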